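`O=[C:5]1[C:1](O)=[CH:7][NH:2]1`

Let us start with the ring itself, which is also the ring in which every bond changes: four atoms, N2, C5, C1 and C7, joined in a closed loop. We draw the reactant as `O=[C:5]1[C:1](O)=[CH:7][NH:2]1`. C5 is the carbonyl carbon and is tied to N2 on one side and to C1 on the other. C1 bears the hydroxyl group and is drawn with a double bond to C7. C7 carries a hydrogen and closes the loop back to N2, which has a hydrogen of its own.

Now the product, `[H]/[N:2]=[CH:7]/[C:1](O)=[C:5]=O`. The loop is gone and we have an open chain.

Reading one drawing against the other, we can list what must happen. N2-C5 breaks. C5-C1 rises to a double bond. C1-C7 drops to a single bond. N2-C7 rises to a double bond. So one ring bond is cut and the three that remain swap their drawn orders around the chain.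

What do we want to know? How long is N2-C5 at each end of the stretch in which the bonds change, and what bond order does it keep there? Where on that stretch does the transition state lie? How high is the climb? Does the path run in one piece?

Two conventions go on the board, so that we all read the same thing. For the bonding, the bond orders are of Wiberg's kind, in the IAO basis and the charges are IAO charges. For the energies, unless something else is named, an energy here is an electronic energy at B3LYP-D3(BJ)/def2-SVP in the gas phase, and a barrier is counted from the minimum at the reactant end of the path.

We walk from the reactant end and keep our eyes on the bond between the ring nitrogen and the carbonyl carbon. The calculation finds that 1% into the stretch of the path in which the bonds change, the electronic energy at B3LYP-D3(BJ)/def2-SVP in the gas phase stands at 1.9 kcal/mol above the minimum at the reactant end of the path; N2-C5 is 1.49 Å long (bond order 0.95).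

Next we ask where this bond reaches the midpoint of its change, and where the saddle point stands. The calculation places them so: N2-C5 is half changed at 45% of the stretch of the path in which the bonds change, and the transition state comes at 51% of that stretch. On the bond changes as a measure, judged by how far the bond changes have come, the transition state is central.

Now the height of the top. The calculation gives a barrier of 13.3 kcal/mol in electronic energy above the minimum at the reactant end of the path at B3LYP-D3(BJ)/def2-SVP in the gas phase. With the energy taken again on the same geometries, it gives a barrier of 16.6 kcal/mol in electronic energy above the minimum at the reactant end of the path at ωB97M-V/def2-TZVP//B3LYP-D3(BJ)/def2-SVP in the gas phase.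

As for the form of the profile, the path has a single stage.

What remains is the far end, where we look once again at the separation between N2 and C5 and at what is left between them. There the calculation finds that 99% into the stretch of the path in which the bonds change, the electronic energy at B3LYP-D3(BJ)/def2-SVP in the gas phase stands at 3.9 kcal/mol above the minimum at the reactant end of the path; N2-C5 is 2.41 Å long (bond order 0.12).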